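I read the bonds to be made and broken off the drawn reaction: `c1ccccc1[C@@H]1C[C@]2([N:1](C)C)C[C@H]([C@H]1N(C(=O)CN1CCCCC1)CC2)c1ccccc1.[CH3:9][Br:6]>>c1([C@H]2[C@H]3N(C(=O)CN4CCCCC4)CC[C@@](C2)(C[C@H]3c2ccccc2)[N+:1](C)([CH3:9])C)ccccc1.[Br-:6]`. N1-C9 forms. C9-Br6 breaks. In the reactants N1 carries two methyl groups and a ring carbon, and C9 is the methyl carbon of the bromomethane. In the product N1 carries four carbons and a formal positive charge, and Br6 stands alone as a bromide anion. In kind, the step is a halide displacement at carbon by a tertiary amine.

There is one saddle point here, but I have several questions about its barrier. How high is it? What does the number become when I change the kind of energy? What does it become when I change the zero of the count?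

I fix the convention now: counting starts at the isolated molecules, in gas-phase electronic energy, if nothing else is said. Both energies and geometries were computed with OrbMol v2, a neural network potential.

I begin with the bare electronic energy. The saddle point stands at a barrier of 23.7 kcal/mol, in electronic energy, above the separated molecules. A single initial conformer underlies the barrier.

Next I go straight to free energy, and the soft vibrations need a word. In the treatment after Grimme, each vibration's entropy lies between that of a harmonic oscillator and that of a free rotor, the softer vibrations lying closer to the rotor, while zero-point energy and enthalpy stay harmonic. With that treatment the saddle point stands at a barrier of 37.2 kcal/mol, in free energy (298 K and 1 atm, Grimme's treatment of low modes), above the separate molecules. On the scale of free energy, the barrier counted from the isolated molecules stands 13.5 kcal/mol above its value in electronic energy.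

Now the zero. Two partners offer two places to count from: the separate molecules, or the two molecules held in contact. I take the second place and return to electronic energy. Here the saddle point stands at a barrier of 26.9 kcal/mol, in electronic energy, above the partners' complex. The electronic barrier is 3.2 kcal/mol higher from the complex of the two partners than from the separate molecules.

One combination remains, free energy with this second zero. For that I write down a barrier of 30.4 kcal/mol, in free energy, above the complex of the two partners. The potential mimics ωB97M-V/def2-TZVPD.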